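`COC(OC)[C:2](=[C:7]=[O:4])[C:1](C)=[O:5].C[C:6]#[CH:10]>>COC(OC)[c:2]1[c:7](=[O:4])[cH:10][c:6](C)[o:5][c:1]1C`

`C[C:1](=[O:5])[C:2](c1ccccn1)=[C:7]=[O:4].C[C:6]#[CH:10]>>C[c:1]1[o:5][c:6](C)[cH:10][c:7](=[O:4])[c:2]1-c1ccccn1`

The two reactions drawn here belong to one class: read from left to right, each is a [4+2] cycloaddition of an alpha-oxoketene with an alkyne to a 4H-pyran-4-one.

The dimethoxymethyl member and the 2-pyridyl member share the same alkyne and the same working core. The alkyne is propyne, with a methyl group on C6 and a hydrogen on the alkyne end, C10. The other partner is a ketene: C2 is double-bonded to C7, and C7 is double-bonded to O4. An acetyl group also sits on C2, with C1 as its carbonyl carbon and O5 as its oxygen.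

Two bonds form in each member, O5-C6 and C7-C10, and no bond breaks as drawn. Within the new ring, C1-C2 rises to a double bond, O5-C1 drops to a single bond, C2-C7 drops to a single bond and C6-C10 drops to a double bond.

The one change between the members is the group on C2. In the dimethoxymethyl member, that group is a carbon bearing two methoxy groups and one hydrogen. In the 2-pyridyl member, it is a pyridine ring, attached through the ring carbon next to the nitrogen. Neither new bond ends on C2, but the group stands right next to C7, one end of C7-C10.

Each product is a six-membered ring with one oxygen in it, a pyranone. Going round the ring, the atoms are O5, C1, C2, C7, C10 and C6. O4 is the ketone oxygen on C7, methyl groups stand on C1 and C6, and C2 keeps its group.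

A barrier means, for both members, the height above the separated molecules; each structure is optimised at B3LYP-D3(BJ)/def2-SVP, and the harmonic frequencies are computed on it at the same level; two barriers that lie 1.0 kcal/mol or less apart count as too close to call; the barriers are told at B3LYP-D3(BJ)/def2-SVP, in the gas phase, all of them; for the free energies every molecule counts as an ideal gas at 1 atm and 298.15 K; two freely moving molecules have become one body at the saddle point, which trades translation and rotation for vibration, and the free energy counts this trade where the electronic energy does not.

The barriers in electronic energy are 13.7 kcal/mol for the dimethoxymethyl member and 17.3 kcal/mol for the 2-pyridyl member: the dimethoxymethyl member has the lower one, by 3.6 kcal/mol.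

In free energy, the dimethoxymethyl member has a barrier of 26.9 kcal/mol and the 2-pyridyl member one of 29.4 kcal/mol; between the two lies a gap of 2.5 kcal/mol, the dimethoxymethyl member being the lower.

From electronic energy to free energy the dimethoxymethyl member's barrier moves by +13.2 kcal/mol and the 2-pyridyl member's by +12.1 kcal/mol; the gap, the 2-pyridyl member's barrier less the dimethoxymethyl member's, goes from +3.6 kcal/mol to +2.5 kcal/mol: a move of 1.1 kcal/mol.

For the 299 pairs counted in this class, which 216 reactions make up, the median size of a barrier's move is 12.7 kcal/mol, that of a gap's move 0.5 kcal/mol; 0.8 kcal/mol or less holds for eight of ten gaps; counted over the 196 pairs whose gap is called in electronic energy: the same order in free energy in 170, the other order in none, too close to call in 26; this pair is among those counted.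

With a further pair of the class in view, the estimate of the gap in free energy is the gap in electronic energy, to within 0.8 kcal/mol in eight cases of ten; a barrier by itself moves by 12.7 kcal/mol in the median, at least twice as far as a gap (0.5 kcal/mol); the 0.8 kcal/mol comes from the spread of the gaps' moves and holds nothing of the error of the harmonic treatment.

This pair's gap moves by 1.1 kcal/mol, beyond the 0.8 kcal/mol that eight of ten keep; the dimethoxymethyl member has the lower barrier in electronic energy and in free energy alike: the order holds.

How often such an estimate holds was counted on some computed cases of the class; for further cases it may hold less often.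

The electronic barriers are better taken from ωB97M-V/def2-TZVP, which on the same geometries gives 20.8 kcal/mol for the dimethoxymethyl member and 23.3 kcal/mol for the 2-pyridyl member.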